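Notes to self, one step, several levels.

The reaction as drawn: `C/[N:8]=[N+:7](\C)[N-:6]C1CCC1.Cl[C:3]#[CH:9]>>C[N:8]1[N:7](C)[N:6](C2CCC2)[C:3](Cl)=[CH:9]1`. On the left-hand molecule, N8 carries a methyl group, N7 carries the second methyl group and the formal positive charge, and N6 carries the formal negative charge and a cyclobutyl ring of four carbons. On the alkyne, C3 carries the chlorine and C9 carries the hydrogen. Those two ends of the chain, N8 and N6, are the atoms that meet the alkyne carbons.

Two bonds form: N8-C9 and N6-C3. So the hydrogen-bearing carbon ends up on the methyl-bearing N8, and the chlorine-bearing carbon ends up on the cyclobutyl-bearing N6. The product as drawn holds a ring of five atoms, N8, N7, N6, C3 and C9, and shows no formal charges. N8-N7 drops to a single bond, and C9-C3 is drawn triple on the left and double on the right.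

The step drawn here, read from left to right, is a 1,3-dipolar cycloaddition of an azimine to an alkyne.

The saddle point and the minima on both sides were optimised at B3LYP-D3(BJ)/def2-SVP, and every other level here is a single point on those geometries. At the saddle point the reacting atoms form a ring of five atoms. Open questions: how high is this saddle point above the two starting molecules, what does each other level make of it, and how large is each shift?

Convention for these notes: barriers are counted from the separated molecules; unless something else is named they are given in electronic energy, in the gas phase, at B3LYP-D3(BJ)/def2-SVP.

The starting number is a barrier in electronic energy above the separated molecules at B3LYP-D3(BJ)/def2-SVP in the gas phase that comes to 12.2 kcal/mol. The first single point yields a barrier in electronic energy above the separated molecules at B3LYP-D3(BJ)/6-31G(d)//B3LYP-D3(BJ)/def2-SVP in the gas phase that comes to 10.9 kcal/mol. With the second single point the calculation has a barrier in electronic energy above the separated molecules at B3LYP-D3(BJ)/def2-TZVP//B3LYP-D3(BJ)/def2-SVP in the gas phase that comes to 16.1 kcal/mol. The third one yields a barrier in electronic energy above the separated molecules at M06-2X/6-31G(d)//B3LYP-D3(BJ)/def2-SVP in the gas phase that comes to 13.0 kcal/mol. The fourth one comes out with a barrier in electronic energy above the separated molecules at ωB97X-D/6-311+G(d,p)//B3LYP-D3(BJ)/def2-SVP in the gas phase that comes to 17.0 kcal/mol.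

Now the two ends of the step, the separate starting molecules against the product. The starting number here is a reaction energy of -61.0 kcal/mol in electronic energy between the separate, relaxed molecules of the two sides at B3LYP-D3(BJ)/def2-SVP in the gas phase. The first single point has a reaction energy of -61.6 kcal/mol in electronic energy between the separate, relaxed molecules of the two sides at B3LYP-D3(BJ)/6-31G(d)//B3LYP-D3(BJ)/def2-SVP in the gas phase. The second one has a reaction energy of -52.8 kcal/mol in electronic energy between the separate, relaxed molecules of the two sides at B3LYP-D3(BJ)/def2-TZVP//B3LYP-D3(BJ)/def2-SVP in the gas phase. The third one has a reaction energy of -65.0 kcal/mol in electronic energy between the separate, relaxed molecules of the two sides at M06-2X/6-31G(d)//B3LYP-D3(BJ)/def2-SVP in the gas phase. The fourth one has a reaction energy of -61.9 kcal/mol in electronic energy between the separate, relaxed molecules of the two sides at ωB97X-D/6-311+G(d,p)//B3LYP-D3(BJ)/def2-SVP in the gas phase.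

Back to the saddle point, for the shifts against the geometry's own level, in the same order. For the first single point, in electronic energy in the gas phase, the change from B3LYP-D3(BJ)/def2-SVP to B3LYP-D3(BJ)/6-31G(d)//B3LYP-D3(BJ)/def2-SVP lowers the barrier, counted from the separated molecules, by 1.3 kcal/mol. For the second, in electronic energy in the gas phase, the change from B3LYP-D3(BJ)/def2-SVP to B3LYP-D3(BJ)/def2-TZVP//B3LYP-D3(BJ)/def2-SVP raises the barrier, counted from the separated molecules, by 3.9 kcal/mol. For the third, in electronic energy in the gas phase, the change from B3LYP-D3(BJ)/def2-SVP to M06-2X/6-31G(d)//B3LYP-D3(BJ)/def2-SVP moves the barrier, counted from the separated molecules, by 0.8 kcal/mol, which counts as about the same. For the fourth, in electronic energy in the gas phase, the change from B3LYP-D3(BJ)/def2-SVP to ωB97X-D/6-311+G(d,p)//B3LYP-D3(BJ)/def2-SVP raises the barrier, counted from the separated molecules, by 4.8 kcal/mol.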